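How high is the barrier when a copper boryl meets the alkene it holds? Let's start with the step itself: `[Cu:2]<-1(<-[CH2:4]=[CH:3]1COc1ccnc(c1C)CSc1nc2ccccc2[nH]1)(<-[P:1](C)(C)C)[B:5]1OCCO1>>[Cu:2]([C@H:3](COc1ccnc(CSc2[nH]c3ccccc3n2)c1C)[CH2:4][B:5]1OCCO1)<-[P:1](C)(C)C`

Behind the energies and structures stands OrbMol v2 (a neural network potential). Every length and energy in these notes comes from that one source. OrbMol v2 was fitted to ωB97M-V/def2-TZVPD; a small network taught at this level on similar steps corrected geometries and energies alike.

Now to read the drawing. Cu2 holds the alkene side-on through C3 and C4. The ligands on Cu2 at the start include trimethylphosphine and a boryl group. B5 sits in a ring with oxygen and carbon atoms, and that ring stays whole through the step. C3 also carries a tail: a methylene, an ether oxygen, then a pyridine ring with a methyl group, and from that ring a methylene and a sulfur leading to a benzimidazole. None of that tail is bonded to Cu2, and I'll treat it as a bystander in these notes.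

Which alkene carbon takes the boron? What happens here is the shift of a boryl group from copper to the end carbon of a bound alkene. As drawn, C4-B5 forms, and Cu2-B5 and Cu2-C4 break. And the opposite orientation? The direction of addition was set by the drawing and not found by the calculation, and the direction with Cu2 on C4 is not told here. Which spin state applies? All three points were computed with paired spins, as a singlet. What about the rest of the cycle? The earlier and later steps of the cycle were left out.

Next question: what happens to the bonds around copper and the alkene across the three points? Start with the bonds that break. Cu2-B5 runs from 2.04 Å at the outset to 2.03 Å at the top. At the outset Cu2-C4 is 1.99 Å, at the top 1.96 Å, at the finish 2.87 Å. Then the bonds that stay. Cu2-C3 runs from 2.10 Å through 2.02 Å at the top to 1.98 Å. C3-C4 is 1.39 Å at the outset, 1.48 Å at the top and 1.55 Å at the finish. At the top Cu2-P1 is 2.18 Å; it is 2.25 Å at the outset and 2.22 Å at the finish. Last, the new bond. The saddle-point length of C4-B5 is left out, as the method fixes it less well. C4-B5 is 1.56 Å at the finish.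

Now back to the opening question. Gas-phase electronic energy is meant, counted from the first minimum. This step has a barrier of 8.6 kcal/mol. The barrier rests on a single initial conformer. And where does it end up? The step ends 28.2 kcal/mol below its start. That leaves a return barrier of 36.8 kcal/mol.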